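`C[C:9](C)=[N+:6]=[N-:3].CC(=O)OC[C:7]#[C:1]C`

Notes for later, one step only. Left partner: C9 is the carbon of the diazo unit, and besides N6 it carries two methyl groups. N6 stands between C9 and N3 and has the formal plus charge; N3 is the terminal nitrogen and has the formal minus charge. Right partner: C7 and C1 are the two carbons of the triple bond. C1 bears a plain methyl group. C7 bears a methylene group, and that methylene is joined to the single-bonded oxygen of the ester group, which puts the ester group one carbon away from C7. The two carbons of the triple bond carry different groups.

The reaction as drawn, with labels on the reacting atoms: `C[C:9](C)=[N+:6]=[N-:3].CC(=O)OC[C:7]#[C:1]C>>CC(=O)OC[C:7]1=[C:1](C)[N:3]=[N:6][C:9]1(C)C`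

As drawn, from left to right, this step is a 1,3-dipolar cycloaddition of a diazo compound to an alkyne.

Reading the drawing: two bonds form, C9-C7 and N3-C1. C9-N6 drops to a single bond. C7-C1 is a triple bond on the left and a double bond in the ring on the right. The drawn product holds a ring of five atoms: the two carbons of the old triple bond, both nitrogens and the carbon with the two methyl groups. In that ring, the carbon bearing the methyl group is bonded to N3, and the carbon bearing the methylene group is bonded to C9. C9 now has four single bonds.

Conventions for everything below. The setting, unless another is named: electronic energy, B3LYP-D3(BJ)/def2-SVP, the gas phase, with a barrier measured from the complex of the two partners. The bond orders are of Wiberg's kind, in the IAO basis and the charges are IAO charges. Along the path the bonds change in one stage.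

The atoms to watch are C9 and C7, N3 and C1. Once 1% of the stretch of the path in which the bonds change lies behind, the electronic energy at B3LYP-D3(BJ)/def2-SVP in the gas phase has come to 10.8 kcal/mol above the complex of the two partners; C9-C7 measures 2.67 Å (bond order 0.05), N3-C1 measures 2.64 Å (0.05).

Where does the transition state lie? The transition state lies at 32% of the stretch of the path in which the bonds change.

How high is that saddle point? The climb comes out as a 17.2 kcal/mol barrier at B3LYP-D3(BJ)/def2-SVP in the gas phase, in electronic energy, above the complex of the two partners and as an 18.0 kcal/mol barrier at ωB97M-V/def2-TZVP//B3LYP-D3(BJ)/def2-SVP in the gas phase, in electronic energy, above the complex of the two partners.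

How far have the bond changes come at the transition state? Judged by how far the bond changes have come at the transition state, 24% on average (under 40% early, over 60% late), the transition state is early; the per cent of the stretch says where it lies on the way, which is another measure.

Back to the same atoms, C9 and C7, N3 and C1. Once 96% of the stretch of the path in which the bonds change lies behind, the electronic energy at B3LYP-D3(BJ)/def2-SVP in the gas phase has come to 34.6 kcal/mol below the complex of the two partners; C9-C7 measures 1.61 Å (bond order 0.94), N3-C1 measures 1.58 Å (0.96).

The path goes on beyond the point at 96% of that stretch: the energy there is still 15.2 kcal/mol above the minimum at the product end of the path. The calculation gives a reaction energy of -49.8 kcal/mol at B3LYP-D3(BJ)/def2-SVP in the gas phase, in electronic energy, between the minima at the two ends of the path.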